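Question: how does the acetyl group of `[CH:7]#[C:4][CH-:9][N+:1](=[CH2:2])[C:8](C)=O` travel from N1 to C7 to give `C=NC=C=CC(C)=O`, how high is the barrier, and what does the transition state look like?

On seeing the structures, the forecaster thought of an acetyl shift within one molecule. As drawn, the reactant carries a positive formal charge on N1 and a negative one on C9, and the product carries none. C8-N1 breaks and C8-C7 forms, and the reacting atoms C8, N1, C9, C4 and C7 make a ring of five atoms at the transition state. The forecaster reasoned that the negative charge drawn on C9 would reach through C4 to C7, so that C7 should attack the acetyl carbon C8 readily. It reasoned that the carbonyl oxygen could take up charge while the bond to nitrogen gives way, and that a nitrogen regaining its lone pair should let go of C8 cheaply. The forecaster judged that going from separated charges to a neutral conjugated product should release much energy. The forecaster inferred that the transition state would therefore be early, with the breaking bond expected to be stretched only slightly and the forming bond expected to be still long. The forecaster thought that bending the alkyne into the small ring would cost something, but that the driving force should keep the barrier moderate.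

Now the calculation, beginning with the geometry of the saddle point. For the forming bond it gives a C8-C7 distance of 2.05 Å at the transition state, against a C8-C7 distance of 1.50 Å at the product end of the path. On this length: the blind forecast of 2.15 Å for C8-C7 at the transition state was 0.10 Å too long, which counts as a hit. For the breaking bond the calculation gives a C8-N1 distance of 1.50 Å at the reactant end of the path and a C8-N1 distance of 1.97 Å at the transition state. On this length: the forecast of 1.62 Å for C8-N1 was 0.35 Å too short.

The next question is how far the two bonds have come in terms of electrons. For this, the charges are IAO charges and the bond orders are of Wiberg's kind, in the IAO basis, at B3LYP-D3(BJ)/def2-SVP. The calculation gives a C8-C7 bond order of 0.37 at the transition state and a C8-N1 bond order of 0.42. By this count, on average the two forming and breaking bonds stand at 44% of their change in bond order. On the position of the saddle point: the blind forecast that the transition state would be early does not hold: this is a central transition state.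

What remains is the energy. Throughout, the level is ωB97M-V/def2-TZVP//B3LYP-D3(BJ)/def2-SVP in the gas phase and the energies are given in electronic energy, unless something else is named; a barrier is counted from the minimum at the reactant end of the path. The calculation gives a reaction energy in electronic energy between the minima at the two ends of the path at ωB97M-V/def2-TZVP//B3LYP-D3(BJ)/def2-SVP in the gas phase that comes to -35.5 kcal/mol. For the climb it gives a 34.3 kcal/mol barrier in electronic energy above the minimum at the reactant end of the path at ωB97M-V/def2-TZVP//B3LYP-D3(BJ)/def2-SVP in the gas phase. On the barrier: the blind forecast of 17.0 kcal/mol for the barrier in electronic energy above the minimum at the reactant end of the path at ωB97M-V/def2-TZVP//B3LYP-D3(BJ)/def2-SVP in the gas phase was 17.3 kcal/mol too low.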